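Two bonds have to break in `FC(F)[C:5]1=[CH:6][C:7](=[O:3])[C:10](=[O:8])[O:4]1>>FC(F)[C:5]([CH:6]=[C:7]=[O:3])=[O:4].[C-:10]#[O+:8]`: O4-C10 and C10-C7, the two ring bonds at C10. No bond forms between atoms that were apart in the reactant. The remaining changes are changes of order. O4-C5 rises to a double bond, and C6-C5 drops to a single bond. C7-C6 rises to a double bond. C10-O8 rises to the triple bond of carbon monoxide. The five-membered ring opens, C10 leaves with O8, and the remaining chain carries C7 as the ketene carbon with O3 on it and C5 as a carbonyl carbon bearing the difluoromethyl group.

As drawn, from left to right, this step is a loss of carbon monoxide from a furan-2,3-dione to an alpha-oxoketene.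

The saddle point of this step and the minima on both sides were optimised at B3LYP-D3(BJ)/def2-SVP, and every other level discussed here is a single point on those geometries. Which bonds change can be read from the drawn structures, whereas the energy of the change cannot. How high is the barrier at the level of the geometry, and what energy separates the two sides of the reaction? How far do these two numbers differ from level to level?

What follows is electronic energy at B3LYP-D3(BJ)/def2-SVP in the gas phase wherever nothing else is named, with each barrier counted from the reactant at its lowest located minimum. The calculation gives a barrier of 23.9 kcal/mol in electronic energy above the reactant at its lowest located minimum at B3LYP-D3(BJ)/def2-SVP in the gas phase. The step as a whole has a reaction energy in electronic energy between the separate, relaxed molecules of the two sides at B3LYP-D3(BJ)/def2-SVP in the gas phase that comes to 16.5 kcal/mol.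

Three of the other levels share one functional and differ in basis set. What numbers appear when only the basis set changes among these three?

The first of them assigns the saddle point a barrier of 27.1 kcal/mol in electronic energy above the reactant at its lowest located minimum at M06-2X/6-31G(d)//B3LYP-D3(BJ)/def2-SVP in the gas phase. Going from B3LYP-D3(BJ)/def2-SVP to M06-2X/6-31G(d)//B3LYP-D3(BJ)/def2-SVP, in electronic energy in the gas phase, raises the barrier, counted from the reactant at its lowest located minimum, by 3.3 kcal/mol. The step as a whole then has a reaction energy in electronic energy between the separate, relaxed molecules of the two sides at M06-2X/6-31G(d)//B3LYP-D3(BJ)/def2-SVP in the gas phase that comes to 15.4 kcal/mol.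

The second basis set brings a barrier of 24.2 kcal/mol in electronic energy above the reactant at its lowest located minimum at M06-2X/6-311+G(d,p)//B3LYP-D3(BJ)/def2-SVP in the gas phase. Going from B3LYP-D3(BJ)/def2-SVP to M06-2X/6-311+G(d,p)//B3LYP-D3(BJ)/def2-SVP, in electronic energy in the gas phase, moves the barrier, counted from the reactant at its lowest located minimum, by 0.4 kcal/mol, which counts as about the same. For the whole step there is a reaction energy in electronic energy between the separate, relaxed molecules of the two sides at M06-2X/6-311+G(d,p)//B3LYP-D3(BJ)/def2-SVP in the gas phase that comes to 8.7 kcal/mol.

With the third basis set, the saddle point has a barrier of 25.2 kcal/mol in electronic energy above the reactant at its lowest located minimum at M06-2X/def2-TZVP//B3LYP-D3(BJ)/def2-SVP in the gas phase. Going from B3LYP-D3(BJ)/def2-SVP to M06-2X/def2-TZVP//B3LYP-D3(BJ)/def2-SVP, in electronic energy in the gas phase, raises the barrier, counted from the reactant at its lowest located minimum, by 1.4 kcal/mol. The whole step has a reaction energy in electronic energy between the separate, relaxed molecules of the two sides at M06-2X/def2-TZVP//B3LYP-D3(BJ)/def2-SVP in the gas phase that comes to 10.0 kcal/mol.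

The remaining level uses another functional. What does it give for the same saddle point? The answer is a barrier of 27.3 kcal/mol in electronic energy above the reactant at its lowest located minimum at PBE0-D3(BJ)/def2-TZVP//B3LYP-D3(BJ)/def2-SVP in the gas phase. Going from B3LYP-D3(BJ)/def2-SVP to PBE0-D3(BJ)/def2-TZVP//B3LYP-D3(BJ)/def2-SVP, in electronic energy in the gas phase, raises the barrier, counted from the reactant at its lowest located minimum, by 3.5 kcal/mol. For the whole step, the calculation arrives at a reaction energy in electronic energy between the separate, relaxed molecules of the two sides at PBE0-D3(BJ)/def2-TZVP//B3LYP-D3(BJ)/def2-SVP in the gas phase that comes to 19.2 kcal/mol.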